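Question: which bonds change in the step `O=[C:9]1CC[N:6]1[CH3:3]>>O=[CH:9]CC[N:6]=[CH2:3]`, and what correction and what margin go with its barrier?

The reactant is a four-membered lactam: its ring of four atoms holds N6, the carbonyl carbon C9 and two methylene carbons. C9 bears the carbonyl oxygen and is bonded to N6 and to one of the ring methylene carbons. N6 is bonded to C9, to the other ring methylene carbon and to the methyl group C3, and H3 is one of the three hydrogens of that methyl group. Sorted by what happens to the bonds, this step stands with steps that start from one molecule, from two public data sets, recomputed at one level, in which likewise a carbon-hydrogen bond forms, a carbon-hydrogen bond breaks, a carbon-nitrogen bond breaks and a carbon-nitrogen single bond becomes a double bond. Membership goes by the changing bonds and by which of them share an atom, not by what else the molecule bears; the largest member has 10 non-hydrogen atoms.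

C3 and C9 are linked through N6 alone, and both stand next to it in the drawing. H3 stands on C3, two bonds away from N6 and three from C9. The N6-C9 bond, the amide bond of the ring, breaks, and the ring opens. The C3-H3 bond breaks and the C9-H3 bond forms in the same step. The C3-N6 bond rises to a double bond. At the saddle point, the reacting atoms C9, H3, C3 and N6 form a ring of four atoms. The product is an open chain with an aldehyde at one end and an imine at the other: C9 now bears the former H3, and N6 bears a methylene end, C3.

In this class one molecule passes through the saddle point; its barriers here are measured from the minimum at the reactant end of the path, at B3LYP-D3(BJ)/def2-SVP, on that level's own geometries and harmonic frequencies, the gas ideal at 1 atm, 298.15 K. From electronic to Gibbs free energy a barrier adds three changes: zero-point energy, thermal enthalpy, and entropy times minus the temperature. In electronic energy the barrier is 83.4 kcal/mol, in free energy 80.9 kcal/mol: this step's correction comes to -2.5 kcal/mol. 83 steps of the class are counted: their median correction is -3.5 kcal/mol, and four of five run from -5.1 kcal/mol to -2.4 kcal/mol; this step's correction lies inside that range. The rule to carry over: electronic barrier less 3.5 kcal/mol gives the barrier in free energy, within 1.6 kcal/mol for at least four in five counted steps. The rule's answer for this step is 79.9 kcal/mol, the calculated barrier 80.9 kcal/mol; they part by 1.0 kcal/mol: inside the margin.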